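`N#CC/[CH:7]=[CH:5]\[CH2:1][O:2][CH:6]=[CH2:9]>>N#CC[C@@H:7]([CH2:9][CH:6]=[O:2])[CH:5]=[CH2:1]`

`CC(C)(C)O/[CH:7]=[CH:5]\[CH2:1][O:2][CH:6]=[CH2:9]>>CC(C)(C)O[C@@H:7]([CH2:9][CH:6]=[O:2])[CH:5]=[CH2:1]`

The two reactions shown share their class: either one, taken from left to right as drawn, is a Claisen-type [3,3]-sigmatropic rearrangement of an allyl vinyl or allyl aryl ether, sulfide or amine.

Both members have the same reacting frame on the left-hand side: C9 and C6 are the two carbons of a vinyl group on O2, O2 is joined to the methylene carbon C1, and C1 is joined to C5, which carries a double bond to C7. Each left-hand side is an open-chain ether, and each right-hand side is an open-chain aldehyde with a terminal alkene. The bond changes are the same in both members. The right-hand side has a new bond C9-C7, and the bond O2-C1 is lost. C6-O2 rises to a double bond, the carbonyl of the aldehyde. C1-C5 rises to a double bond, the terminal alkene. C9-C6 and C5-C7 each drop to a single bond. The one changed group sits on C7, an atom whose bonds change. In the cyanomethyl member it is a methylene carbon bearing a cyano group, attached to C7 through that methylene carbon. In the tert-butoxy member it is a tert-butyl group on oxygen, attached to C7 through that oxygen. On the left-hand side the group stands on an alkene carbon. On the right-hand side it stands on a carbon that holds C9, C5 and one hydrogen.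

For both members the reaction energy is taken between the reactant and the product, each at its lowest located minimum, right-hand side less left-hand side; lower means further towards the negative; at 1.0 kcal/mol or less apart, two reaction energies are too close to call; what is compared throughout is the electronic reaction energy at B3LYP-D3(BJ)/def2-SVP; in the solvent model no structure is relaxed again: reactants and products stand as optimised in the gas phase.

In the gas phase the reaction energy of the cyanomethyl member is -19.4 kcal/mol and that of the tert-butoxy member -11.9 kcal/mol: a difference of 7.5 kcal/mol, and the cyanomethyl member lies lower.

The reaction energies in a conductor-like polarizable continuum model of toluene are -19.7 kcal/mol (the cyanomethyl member) and -12.2 kcal/mol (the tert-butoxy member): a difference of 7.5 kcal/mol, and the cyanomethyl member lies lower.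

On paper, the tert-butoxy member's reaction forwards and the cyanomethyl member's backwards add up to an exchange, whose energy is the tert-butoxy member's reaction energy less the cyanomethyl member's.

The step from the gas phase to the conductor-like model of toluene changes the reaction energy of the cyanomethyl member by -0.3 kcal/mol and that of the tert-butoxy member by -0.3 kcal/mol: the difference stays at +7.5 kcal/mol, the same to the tenth.

For 1,477 pairs from 1,515 reactions of the class, one reaction energy shifts by 0.6 kcal/mol and a pair's difference by 0.3 kcal/mol (median sizes); in eight pairs out of ten the difference changes by 0.6 kcal/mol at most; a lower member is named in the gas phase in 1,083 pairs; in the conductor-like model of toluene that member stays lower in 1,015, gives way in none, and the call is too close in 68; that count includes this pair.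

For a pair of the class that was not counted, take the difference in the conductor-like model of toluene to be its value in the gas phase: within 0.6 kcal/mol of that value eight times out of ten; the lower member stays the lower in 1,015 of 1,083 pairs that can be ranked; one reaction energy alone shifts by 0.6 kcal/mol in the median, at least double the 0.3 kcal/mol of a difference; what is measured is the change of medium, not the error of the continuum model.

The rule holds exactly here: the difference is the same to the tenth at both settings; and the cyanomethyl member keeps the lower reaction energy from the gas phase to the conductor-like model of toluene.

How often such an estimate holds was counted on some computed cases of the class; for further cases it may hold less often.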